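B: What does it take to carry this step across its saddle point?

A: Start from the drawing: `CCc1ccc[c:8]([O:2][C:1](SC)=[S:9])c1>>CCc1ccc[c:8]([S:9][C:1](SC)=[O:2])c1`.

The step drawn here, read from left to right, is a 1,3 shift of an aryl group from oxygen to sulfur in O-aryl thiono compounds.

B: Which bonds have to change?

A: On the left of the arrow, the ring carbon C8 is bonded to O2, O2 to C1, and C1 carries S9 as a double-bonded sulfur. On the right, C8 is bonded to S9, and O2 is the double-bonded atom on C1. So C8-S9 forms and C8-O2 breaks. In the same step, O2-C1 rises to a double bond and C1-S9 drops to a single bond.

B: And what sits next to the reacting atoms?

A: C1 also carries a methylsulfanyl group, which stays in place from one side to the other. The ring has an ethyl group meta to C8, and that group stays in place too.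

B: Then the open questions are geometric. How long are the two bonds around C8 at the saddle point, measured against the ends of the path?

A: The optimised reactant has C8-O2 at 1.40 Å at the reactant end of the path, and the optimised product has C8-S9 at 1.79 Å at the product end of the path. Between them, the saddle point shows lengths of 2.33 Å for C8-S9 and 1.88 Å for C8-O2 at the transition state. For the next part, by bond order is meant the Wiberg bond order in the IAO basis, by charge the IAO charge, at B3LYP-D3(BJ)/def2-SVP.

B: How far has each bond come?

A: The saddle point carries a C8-S9 bond order of 0.51 at the transition state and a C8-O2 bond order of 0.41. In terms of progress, C8-S9 stands at 50% of its change in bond order, and C8-O2 stands at 56% of its change in bond order.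

B: What about the two bonds to C1?

A: That same structure has an O2-C1 bond order of 1.43 and a C1-S9 bond order of 1.33.

B: Where does that place the saddle point between reactant and product?

A: On average the two forming and breaking bonds stand at 53% of their change in bond order. Accordingly, the transition state is central, and the path runs in one stage.

B: Does charge shift on the two atoms that trade places at C8?

A: The calculation has O2 with a charge of -0.29 e at the reactant end of the path, then O2 with a charge of -0.38 e at the transition state. On the sulfur side, it has S9 with a charge of -0.16 e at the reactant end of the path, then S9 with a charge of -0.06 e at the transition state.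

B: Now the cost. How high is the barrier?

A: Unless the sentence names something else, read every energy as free energy (harmonic, 1 atm) at ωB97M-V/def2-TZVP on geometries from B3LYP-D3(BJ)/def2-SVP in the gas phase and every barrier as measured from the minimum at the reactant end of the path. Across the functionals, on the geometries optimised at B3LYP-D3(BJ)/def2-SVP, the saddle point's and those of the minima on both sides, the barrier in free energy (harmonic, 1 atm) above the minimum at the reactant end of the path in the gas phase comes to 39.8 kcal/mol at B3LYP-D3(BJ)/def2-SVP, 43.0 kcal/mol at M06-2X/6-311+G(d,p), 38.4 kcal/mol at PBE0-D3(BJ)/def2-TZVP, 41.2 kcal/mol at ωB97X-D/6-311+G(d,p) and 41.1 kcal/mol at ωB97M-V/def2-TZVP.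

B: What happens with a polar continuum around the molecule?

A: Going from the gas phase to the SMD (solvation model based on density) continuum model of acetonitrile at B3LYP-D3(BJ)/def2-SVP, in electronic energy, moves the barrier, counted from the reactant at its lowest located minimum, by 0.9 kcal/mol: the two values count as about the same.

B: Where does the step end?

A: The path closes with a reaction energy that comes to -16.0 kcal/mol in free energy (harmonic, 1 atm) between the minima at the two ends of the path at ωB97M-V/def2-TZVP//B3LYP-D3(BJ)/def2-SVP in the gas phase.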